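The forecaster saw no number of the calculation. It saw the structures, the bonds that change, the level and the medium. The reaction as drawn is `C[NH:5][CH:4](C)[CH:8]=[O:2].[OH2:1]>>C[NH:5][CH:8]([OH:2])[CH:4](C)[OH:1]`. Partner A is `C[NH:5][CH:4](C)[CH:8]=[O:2]`, which bears O2, C4, N5 and C8, and partner B is `[OH2:1]`, which bears O1 and H1.

I read the drawing atom by atom. N5 carries a methyl group and is bonded to C4. C4 carries a methyl group and is bonded to C8. C8 is the carbonyl carbon, doubly bonded to O2. On the product side, N5 is bonded to C8, O2 carries the former H1, and O1 is bonded to C4. I commit to that bookkeeping. Three bonds form: C8-N5, O2-H1 and C4-O1. Two bonds break: C4-N5 and O1-H1. C8-O2 drops to a single bond.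

Now the forecast. The forecaster pictured N5 leaving C4 and migrating to C8 through a bridge between the two carbons. It reasoned that O1 would attack C4 while H1 passed to O2. The forecaster expected the step to be costly because a strong carbon-nitrogen bond would have to break with a neutral amine as the migrating group. It also reasoned that no further water would be present to relay the proton. At the transition state, C4-N5 should be clearly stretched, with the nitrogen bridging the two carbons. The water proton should be partly transferred, with O1-H1 stretched as well. The forecaster reasoned that the heavy atoms would be rearranged by then, and that the new bonds to oxygen and nitrogen would not yet be short. It concluded that the transition state would be central.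

Now I turn to the calculation. Barriers are counted from the complex of the two partners; unless something else is named they are given in electronic energy, in the gas phase, at M06-2X/def2-TZVP//B3LYP-D3(BJ)/def2-SVP.

I take the height of the step. The calculation gives a 58.9 kcal/mol barrier in electronic energy above the complex of the two partners at M06-2X/def2-TZVP//B3LYP-D3(BJ)/def2-SVP in the gas phase. The blind forecast of 58.0 kcal/mol for the barrier in electronic energy above the complex of the two partners at M06-2X/def2-TZVP//B3LYP-D3(BJ)/def2-SVP in the gas phase was 0.9 kcal/mol too low, which counts as a hit.

For the whole step I note a reaction energy of -8.6 kcal/mol in electronic energy between the minima at the two ends of the path at M06-2X/def2-TZVP//B3LYP-D3(BJ)/def2-SVP in the gas phase.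

Next I go to the saddle point itself. The optimised structure has a single imaginary frequency of 487i cm-1.

I start with the proton. The O1-H1 bond begins with an O1-H1 distance of 0.98 Å at the reactant end of the path. The saddle point has an O1-H1 distance of 1.06 Å at the transition state. The forecast of 1.25 Å for O1-H1 was 0.19 Å too long.

H1 is headed for O2. In the calculation I find an O2-H1 distance of 1.52 Å, and next comes an O2-H1 distance of 0.97 Å at the product end of the path.

Now the bond to nitrogen. C4-N5 begins with a C4-N5 distance of 1.45 Å at the reactant end of the path. The computed saddle point has a C4-N5 distance of 2.03 Å at the transition state. The forecast of 2.05 Å for C4-N5 was 0.02 Å too long, which counts as a hit.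

That leaves the two new heavy-atom bonds. I write down a C8-N5 distance of 1.51 Å and a C4-O1 distance of 2.14 Å. The new bond to nitrogen is shorter at the saddle point than the forecaster expected.

Lengths alone do not finish the job, so I want bond orders and charges. The bond orders are of Wiberg's kind, in the IAO basis and the charges are IAO charges, at B3LYP-D3(BJ)/def2-SVP.

I check O2, the atom receiving the proton. It has a charge of -0.37 e on O2 at the reactant end of the path, and then a charge of -0.68 e on O2 at the transition state.

How far has each bond come? C8-N5 stands at 79% of its change in bond order, and C4-N5 stands at 62% of its change in bond order. On the oxygen side, C4-O1 stands at 29% of its change in bond order. For the proton, O2-H1 stands at 21% of its change in bond order, and O1-H1 stands at 22% of its change in bond order. Along the path O2-H1 and O1-H1 change together. Along the path the bonds change in one stage. The several forming and breaking bonds have made 43% of their change in bond order on average at the transition state.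

Where on the path does this saddle point sit? The blind forecast that the transition state would be central holds: this is a central transition state.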